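`CO[C:3]1=[CH:2][C@@H:5]2[C:6](=O)[O:4][C@H:1]1[C:8](C(F)(F)F)=[C:11]2C`

I start with what is drawn. C1 carries O4 of the lactone bridge, and its neighbours are C3, with the methoxy group, and C8, with the trifluoromethyl group. C5 carries the carbonyl carbon C6, and its neighbours are C2 and C11, which bears the methyl group. C2-C3 and C11-C8 are the two double bonds of the six-membered carbon ring. I write the step down: `CO[C:3]1=[CH:2][C@@H:5]2[C:6](=O)[O:4][C@H:1]1[C:8](C(F)(F)F)=[C:11]2C>>CO[c:3]1[cH:2][cH:5][c:11](C)[c:8](C(F)(F)F)[cH:1]1.O=[C:6]=[O:4]`. The step drawn here, read from left to right, is a retro-Diels-Alder loss of carbon dioxide from the bicyclic adduct of a 2-pyrone and an alkyne.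

Two bonds break: C5-C6 and C1-O4. I commit to that. C6 and O4 leave as carbon dioxide, and the six ring carbons stay behind as a benzene ring.

How high is the climb? The forecaster reasoned that expelling so stable a molecule would ease the barrier. The forecaster expected the forming benzene ring to help already at the saddle point. It thought the methoxy group on C3 should ease the stretching of the carbon-oxygen bond, which is probably mistaken, as a donor on C3 cannot stabilise a positive charge at C1 by resonance. For the whole step, the forecaster reasoned that the benzene ring and carbon dioxide should more than pay for the two single bonds given up.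

I fix my reference now. Barriers are counted from the reactant at its lowest located minimum; unless something else is named they are given in electronic energy, in the gas phase, at ωB97M-V/def2-TZVP//B3LYP-D3(BJ)/def2-SVP. The climb to the saddle point comes out as a 25.2 kcal/mol barrier in electronic energy above the reactant at its lowest located minimum at ωB97M-V/def2-TZVP//B3LYP-D3(BJ)/def2-SVP in the gas phase. The blind forecast of 26.0 kcal/mol for the barrier in electronic energy above the reactant at its lowest located minimum at ωB97M-V/def2-TZVP//B3LYP-D3(BJ)/def2-SVP in the gas phase came out 0.8 kcal/mol too high, which counts as a hit.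

That is the bare number, so I go through the kinds of energy. Zero-point energy is the vibrational energy that a molecule keeps even in its lowest state. Including it, I get a 23.0 kcal/mol barrier in electronic energy with zero-point energy above the reactant at its lowest located minimum at ωB97M-V/def2-TZVP//B3LYP-D3(BJ)/def2-SVP in the gas phase. Enthalpy comes next, with a 23.3 kcal/mol barrier in enthalpy above the reactant at its lowest located minimum at ωB97M-V/def2-TZVP//B3LYP-D3(BJ)/def2-SVP in the gas phase. Then I reach a 22.5 kcal/mol barrier in free energy (harmonic, 1 atm) above the reactant at its lowest located minimum at ωB97M-V/def2-TZVP//B3LYP-D3(BJ)/def2-SVP in the gas phase. Treating the low modes differently gives a 22.7 kcal/mol barrier in free energy (low modes after Grimme, 1 atm) above the reactant at its lowest located minimum at ωB97M-V/def2-TZVP//B3LYP-D3(BJ)/def2-SVP in the gas phase. The standard state is my last change here, and I read a 22.5 kcal/mol barrier in free energy (harmonic, 1 M) above the reactant at its lowest located minimum at ωB97M-V/def2-TZVP//B3LYP-D3(BJ)/def2-SVP in the gas phase, then a 22.7 kcal/mol barrier in free energy (low modes after Grimme, 1 M) above the reactant at its lowest located minimum at ωB97M-V/def2-TZVP//B3LYP-D3(BJ)/def2-SVP in the gas phase.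

Now I keep the geometries and change the method. The barrier in electronic energy above the reactant at its lowest located minimum in the gas phase, always with the saddle point and the minima on both sides as optimised at B3LYP-D3(BJ)/def2-SVP, comes to 20.5 kcal/mol at B3LYP-D3(BJ)/def2-SVP, 18.5 kcal/mol at B3LYP-D3(BJ)/def2-TZVP, 22.7 kcal/mol at PBE0-D3(BJ)/def2-TZVP, 26.0 kcal/mol at ωB97X-D/def2-SVP and 25.2 kcal/mol at ωB97M-V/def2-TZVP. I take the changes one at a time. Going from B3LYP-D3(BJ)/def2-SVP to B3LYP-D3(BJ)/def2-TZVP//B3LYP-D3(BJ)/def2-SVP, in electronic energy in the gas phase, lowers the barrier, counted from the reactant at its lowest located minimum, by 2.0 kcal/mol. Next, going from B3LYP-D3(BJ)/def2-SVP to PBE0-D3(BJ)/def2-TZVP//B3LYP-D3(BJ)/def2-SVP, in electronic energy in the gas phase, raises the barrier, counted from the reactant at its lowest located minimum, by 2.2 kcal/mol. Then, going from B3LYP-D3(BJ)/def2-SVP to ωB97X-D/def2-SVP//B3LYP-D3(BJ)/def2-SVP, in electronic energy in the gas phase, raises the barrier, counted from the reactant at its lowest located minimum, by 5.5 kcal/mol.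

The medium comes last. Going from the gas phase to a conductor-like polarizable continuum model of acetonitrile at B3LYP-D3(BJ)/def2-SVP, in electronic energy, lowers the barrier, counted from the reactant at its lowest located minimum, by 1.2 kcal/mol. Next, going from the gas phase to the SMD (solvation model based on density) continuum model of acetonitrile at B3LYP-D3(BJ)/def2-SVP, in electronic energy, lowers the barrier, counted from the reactant at its lowest located minimum, by 1.2 kcal/mol. Then, going from the gas phase to a conductor-like polarizable continuum model of toluene at B3LYP-D3(BJ)/def2-SVP, in electronic energy, moves the barrier, counted from the reactant at its lowest located minimum, by 0.7 kcal/mol, which counts as about the same. Finally, going from the gas phase to the SMD (solvation model based on density) continuum model of toluene at B3LYP-D3(BJ)/def2-SVP, in electronic energy, moves the barrier, counted from the reactant at its lowest located minimum, by 0.6 kcal/mol, which counts as about the same.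

Where does the step lead? I note a reaction energy in electronic energy between the minima at the two ends of the path at B3LYP-D3(BJ)/def2-SVP in the gas phase that comes to -53.9 kcal/mol. I take a reaction energy in electronic energy between the minima at the two ends of the path at ωB97M-V/def2-TZVP//B3LYP-D3(BJ)/def2-SVP in the gas phase that comes to -48.8 kcal/mol. I also get a reaction energy in electronic energy between the separate, relaxed molecules of the two sides at ωB97M-V/def2-TZVP//B3LYP-D3(BJ)/def2-SVP in the gas phase that comes to -40.4 kcal/mol. The blind forecast of -60.0 kcal/mol for the reaction energy in electronic energy between the separate, relaxed molecules of the two sides at ωB97M-V/def2-TZVP//B3LYP-D3(BJ)/def2-SVP in the gas phase came out 19.6 kcal/mol too low.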